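`[Pd+:4]<-1<-2([c:2]3ccccc3[C@H]3CC(=C(C(=O)O3)Sc3ccccc3Cl)O)(<-[CH2:5]=[CH2:3]2)<-[P:6](CC[P:1]1(C(C)C)C(C)C)(C(C)C)C(C)C`

We begin with what stays the same on both sides of the step: P1 and P6 remain on Pd4, joined by their bridge, and the lactone ring keeps its hydroxyl group and its sulfur-bound chlorophenyl group. The benzene ring still links that lactone to C2. On the board we write the whole step: `[Pd+:4]<-1<-2([c:2]3ccccc3[C@H]3CC(=C(C(=O)O3)Sc3ccccc3Cl)O)(<-[CH2:5]=[CH2:3]2)<-[P:6](CC[P:1]1(C(C)C)C(C)C)(C(C)C)C(C)C>>[Pd+:4]<-1<-2([CH2:3][CH2:5][c:2]23c(cccc3)[C@H]2CC(O)=C(Sc3ccccc3Cl)C(O2)=O)<-[P:6](CC[P:1]1(C(C)C)C(C)C)(C(C)C)C(C)C`. The step is the shift of an aryl carbon from cationic palladium to a bound alkene. Arrows mark ligand atoms that lend electrons to the metal, and neighbouring carbons with arrows are held side-on as one unit. OrbMol v2 (a neural network potential) supplied both geometries and energies.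

We read what sits on the metal. At the start Pd4 carries bis(diisopropylphosphino)ethane. Pd4 also carries the aryl carbon C2 and the alkene carbons C3 and C5. The whole is a cation with one charge, taken without a counterion. Now we mark the atoms that move. In the drawing C2-C5 forms while Pd4-C5 breaks, C3-C5 drops to a single bond and Pd4-C2 loosens. At the end, C3 sits on Pd4, and C5 links C3 to C2. C2 stays on Pd4 at the end in a looser hold, drawn as an arrow.

The drawing leaves us some questions. Which atom lies opposite each phosphorus on Pd4? On Pd4, C2 lies opposite P1 at the start and C3 opposite P6 at the end; rearranged forms were not examined. How does the alkene lie before the shift begins? At the start the alkene already lies near the plane of the other ligands, and the cost of turning it from an upright form is not counted.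

How far has the new bond come at the saddle point, and does Pd4 release C5 early? C2-C5 stands at 2.04 Å in the transition state, against 2.76 Å at the start and 1.53 Å at the end. Pd4-C2 moves from 2.08 Å at the start to 2.17 Å in the transition structure. Pd4-C5 passes from 2.37 Å at the start to 2.36 Å at the saddle and to 2.69 Å at the end. We follow the alkene carbons next. C3-C5 passes from 1.35 Å at the start to 1.42 Å in the transition state and to 1.52 Å at the end, and at the transition state Pd4-C3 is 2.12 Å, at the end 2.06 Å. The phosphorus atoms complete the shape. Pd4-P1 measures 2.31 Å at the saddle point, against 2.39 Å at the start and 2.23 Å at the end, and at the saddle point Pd4-P6 reads 2.35 Å; it is 2.30 Å at the start and 2.39 Å at the end.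

We come now to the cost of the step. OrbMol v2 aims to copy ωB97M-V/def2-TZVPD; a small network trained at that level on similar steps corrected the electronic energies. We write the energies beside the drawing. Gas-phase electronic energy is meant, counted from the starting form. The forward step has a barrier of 9.3 kcal/mol. The barrier is that of one starting conformer. From the end form we read a return barrier of 26.5 kcal/mol, and the end lies 17.2 kcal/mol below the start. The earlier and later steps of the cycle were left out.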